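Notes for later, so I can rebuild this without looking anything up. The forecaster had the structures, the bonds that change, the level, the medium and the question; it saw no number of the calculation. So the first part of these notes comes from the drawing alone.

The step as drawn: `c1ccc([C:1]([CH:4]=[CH2:7])=[CH2:5])cc1.N#C[C:8]#[CH:6]>>N#C[C:8]1=[CH:6][CH2:7][CH:4]=[C:1](c2ccccc2)[CH2:5]1`. The step drawn here, read from left to right, is a Diels-Alder reaction with an alkyne as the dienophile. Partner A is `[CH2:7]=[CH:4][C:1](=[CH2:5])c1ccccc1`, which bears C1, C4, C5 and C7, and partner B is `[CH:6]#[C:8]C#N`, which bears C6 and C8.

Read the drawing atom by atom. C1 carries the phenyl group and sits inside the four-carbon chain C5, C1, C4, C7, with C5 and C7 as the two methylene ends. C8 carries the cyano group, and C6 carries a hydrogen. Two new bonds form: C7-C6 and C5-C8. Partner A brings four carbons to the new ring and partner B brings two, so a six-membered ring closes. The product has one ring double bond between C6 and C8 and another between C1 and C4. C5 and C7 end up as ring methylene groups. Going around the ring, the phenyl-bearing carbon and the cyano-bearing carbon have C5 between them.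

The forecaster reasoned that the cyano group would draw electron density from the alkyne. It expected the phenyl group to raise the donor level of partner A, so the two partners should be electronically matched. The forecaster judged the pairing drawn to be the poorer match of orbital coefficients, and it expected a barrier somewhat above that of the best-matched pairing.

On the lengths, the forecaster expected the two forming bonds to be unequal. It reasoned that the cyano group would delocalize radical-like character left on C8, and, probably mistakenly, that the phenyl group would stabilize the allylic stretch from C5 through C1 to C4 (the phenyl sits on the middle carbon, while an allyl unit carries its radical character at the ends). The forecaster expected C7-C6 to be noticeably shorter than C5-C8 at the transition state.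

On the position, the forecaster argued that an alkyne partner would gain its conjugation late (a mistaken premise, as this alkyne is already conjugated with the cyano group and gains no new conjugation in the product), and that the forming bonds would be of ordinary length for such a step. It concluded that the transition state would stand in the middle of the path.

Now the calculation, geometry ahead of energy. The path runs in one stage, and its saddle point has a single imaginary frequency of 446i cm-1. The reacting atoms form a ring of six atoms there. Of the stretching of the two forming bonds in the imaginary mode, C7-C6 makes up 63%.

What do the two lengths look like in the real structure? The optimised geometry has C7-C6 measuring 2.16 Å at the transition state. The forecast of 2.16 Å for C7-C6 proved exactly right, which counts as a hit. On the cyano side of the ring the same geometry has C5-C8 measuring 2.49 Å. The forecast of 2.45 Å for C5-C8 proved 0.04 Å too short, which counts as a hit. The path ends with C7-C6 measuring 1.49 Å at the product end of the path and C5-C8 measuring 1.51 Å.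

Energy next. Unless the sentence names something else, read every energy as electronic energy at B3LYP-D3(BJ)/def2-TZVP on geometries from B3LYP-D3(BJ)/def2-SVP in the gas phase and every barrier as measured from the separated molecules. How high is the climb? A first figure is a barrier of 12.2 kcal/mol at B3LYP-D3(BJ)/def2-SVP in the gas phase, in electronic energy, above the separated molecules. Split by partner, the 13.5 kcal/mol of electronic energy to distort partner A, the 11.0 kcal/mol of electronic energy to distort partner B and the electronic interaction energy of -12.3 kcal/mol between them add up to the barrier of 12.2 kcal/mol in electronic energy above the separated molecules at B3LYP-D3(BJ)/def2-SVP in the gas phase. The electronic distortion energy of partner A at B3LYP-D3(BJ)/def2-SVP in the gas phase, 13.5 kcal/mol, is larger than that of partner B, 11.0 kcal/mol. The figure to keep in these notes is a barrier of 14.4 kcal/mol at B3LYP-D3(BJ)/def2-TZVP//B3LYP-D3(BJ)/def2-SVP in the gas phase, in electronic energy, above the separated molecules. The blind forecast of 20.0 kcal/mol for the barrier in electronic energy above the separated molecules at B3LYP-D3(BJ)/def2-TZVP//B3LYP-D3(BJ)/def2-SVP in the gas phase proved 5.6 kcal/mol too high. Across the whole step the calculation has a reaction energy of -63.5 kcal/mol at B3LYP-D3(BJ)/def2-TZVP//B3LYP-D3(BJ)/def2-SVP in the gas phase, in electronic energy, between the separate, relaxed molecules of the two sides.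

One note on definitions: charges are IAO charges and bond orders are Wiberg bond orders in the IAO basis, at B3LYP-D3(BJ)/def2-SVP. So what does the saddle point look like bond by bond? The two new bonds show a C7-C6 bond order of 0.35 at the transition state and a C5-C8 bond order of 0.20. Inside partner A the structure has a C4-C1 bond order of 1.26, a C7-C4 bond order of 1.55 and a C1-C5 bond order of 1.58. The alkyne link of partner B has a C6-C8 bond order of 2.40. Measured against the ends of the path, C7-C6 stands at 33% of its change in bond order, and C5-C8 stands at 20% of its change in bond order. On average the two forming bonds stand at 27% of their change in bond order, with a synchronicity of 0.76 at the transition state. The blind forecast that the transition state would be central does not hold: this is an early transition state.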